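The ring in which the bonds change at the saddle point of `[H]/[N:7]=[CH:6]/C(=C)C.C[NH:1]C>>C=C(C)[CH2:6][NH:7][N:1](C)C` has four atoms: N1, H1, C6 and N7. What can be known before any calculation? The structures answer part of it. N1 carries two methyl groups and the hydrogen H1, while C6 and N7 share a double bond in the other molecule. On the product side, the former H1 stands on C6 and N1 is bonded to N7. The N1-H1 bond breaks. C6-H1 is a new bond, N1-N7 is a new bond, and C6-N7 drops to a single bond. The structures alone give no height for the barrier.

Where do the geometries come from? The saddle point and the minima on both sides were optimised at B3LYP-D3(BJ)/def2-SVP, and every other level here is a single point on those geometries. How far does the barrier differ from level to level, and in which direction? Any barrier needs a stated level and a stated zero, and the convention is this: the level is B3LYP-D3(BJ)/def2-SVP in the gas phase and the energies are given in electronic energy, unless something else is named; a barrier is counted from the separated molecules.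

What must be known first is the figure for the optimisation itself. The calculation arrives at a barrier in electronic energy above the separated molecules at B3LYP-D3(BJ)/def2-SVP in the gas phase that comes to 64.4 kcal/mol. What of the next level? Its single points yield a barrier in electronic energy above the separated molecules at B3LYP/def2-SVP//B3LYP-D3(BJ)/def2-SVP in the gas phase that comes to 69.9 kcal/mol. And the remaining one? That calculation brings a barrier in electronic energy above the separated molecules at ωB97M-V/def2-TZVP//B3LYP-D3(BJ)/def2-SVP in the gas phase that comes to 66.2 kcal/mol.

A sceptic still wants each difference stated with its sign, in the same order. Set against B3LYP-D3(BJ)/def2-SVP, B3LYP/def2-SVP//B3LYP-D3(BJ)/def2-SVP raises the barrier, counted from the separated molecules, by 5.5 kcal/mol, both in electronic energy in the gas phase. For the remaining level, set against B3LYP-D3(BJ)/def2-SVP, ωB97M-V/def2-TZVP//B3LYP-D3(BJ)/def2-SVP raises the barrier, counted from the separated molecules, by 1.8 kcal/mol, both in electronic energy in the gas phase.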